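Trust nothing yet but the drawing: `C[C:8]#[N+:9][CH2-:1].C1CO[CH:7]=[CH:3]C1>>C[C:8]1=[N:9][CH2:1][C@@H:3]2CCCO[C@H:7]12`. At the reactant end of the path, C8 and C7 share no bond, and C1 and C3 share none either. The step drawn here, read from left to right, is a 1,3-dipolar cycloaddition of a nitrile ylide to an alkene.

Read the left side atom by atom. One partner is an open chain: a methyl group on C8, C8 joined to N9 by a triple bond, and N9 joined to the methylene end C1. N9 carries a formal plus charge and C1 a formal minus charge. The other partner is a six-membered ring with one oxygen atom in it. Its one double bond joins C7 and C3, and C7 is the ring carbon bonded to that oxygen.

Now the right side. Two bonds form, C8-C7 and C1-C3, and C7-C3 drops to a single bond. C8 and N9 are drawn with a double bond there, and N9 and C1 carry no formal charge. The new ring runs through C8, N9, C1, C3 and C7. Counted on the drawing, the product holds a five-membered ring fused to the six-membered one. The methyl group stays on C8, and the oxygen stays on C7.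

That drawing settles connections and nothing else: how high the pass is, and where it lies, are open. Two measures carry the argument from here on. Energies are given in electronic energy at B3LYP-D3(BJ)/def2-SVP in the gas phase and a barrier is counted from the complex of the two partners, unless something else is named. Likewise, the bond orders are of Wiberg's kind, in the IAO basis and the charges are IAO charges.

How far apart do C8 and C7 stand on the way up, and C1 and C3? The point at 26% of the stretch of the path in which the bonds change has an electronic energy at B3LYP-D3(BJ)/def2-SVP in the gas phase of 13.5 kcal/mol above the complex of the two partners, with 2.42 Å for C8-C7 (bond order 0.15), 2.68 Å for C1-C3 (0.14).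

The top of the climb needs locating too, with the same four atoms in view. Where on the path does the transition state lie? The transition state is reached at 37% of the stretch of the path in which the bonds change. How high is that saddle point? The saddle point carries a barrier of 14.9 kcal/mol at B3LYP-D3(BJ)/def2-SVP in the gas phase, in electronic energy, above the complex of the two partners. Checked again, the same saddle point comes out with a barrier of 16.3 kcal/mol at ωB97M-V/def2-TZVP//B3LYP-D3(BJ)/def2-SVP in the gas phase, in electronic energy, above the complex of the two partners.

How much of the change in C8-C7 and C1-C3 has happened at that saddle point? At the transition state the two forming bonds stand, on average, at 27% of their change in bond order; under 40% counts as early and over 60% as late, so it is early; the per cent of the stretch measures something else, the place on the way. The path runs in one stage.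

What do C8-C7 and C1-C3 look like past the saddle point? The point at 76% of the stretch of the path in which the bonds change has an electronic energy at B3LYP-D3(BJ)/def2-SVP in the gas phase of 12.7 kcal/mol below the complex of the two partners, with 1.89 Å for C8-C7 (bond order 0.76), 2.04 Å for C1-C3 (0.79). The path goes on beyond the point at 76% of that stretch: the energy there is still 47.9 kcal/mol above the minimum at the product end of the path. The calculation gives a -60.6 kcal/mol reaction energy at B3LYP-D3(BJ)/def2-SVP in the gas phase, in electronic energy, between the minima at the two ends of the path. With the geometries unchanged, a better level, ωB97M-V/def2-TZVP, gives this step a reaction energy of -69.5 kcal/mol.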